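Question: what does "the barrier" mean for the ring closure between `[CH2:3]=[CH:1]/[CH:8]=[CH:9]/C(C)=O` and `C=C[CH:4]=[O:6]`, and which numbers can rightly carry that name?

Answer. Two bonds form: C3-C4 is a new bond between the methylene end of the four-carbon chain and the aldehyde carbon, and C9-O6 is a new bond between the chain carbon that bears the acetyl group and the aldehyde oxygen. In the drawn structures C3-C1 drops to a single bond, C8-C9 drops to a single bond, C4-O6 drops to a single bond, and C1-C8 rises to a double bond. The reacting atoms form a ring of six atoms at the transition state, whose shape is exo with the acetyl carbonyl group s-cis to the reacting double bond beside it, and the product is `C=C[C@@H]1CC=C[C@@H](C(C)=O)O1`. How high does this one saddle point lie, and how does the answer depend on the kind of energy and on the starting point of the count?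

A convention comes before any value: barriers are counted from the separated molecules; unless something else is named they are given in electronic energy, in the gas phase, at ωB97M-V/def2-TZVP//B3LYP-D3(BJ)/def2-SVP. In that convention the calculation gives a barrier of 28.4 kcal/mol in electronic energy above the separated molecules at ωB97M-V/def2-TZVP//B3LYP-D3(BJ)/def2-SVP in the gas phase.

Now the kind of energy is varied, one kind after another. As for the vibrational ground level, going from electronic energy to electronic energy with zero-point energy at B3LYP-D3(BJ)/def2-SVP in the gas phase raises the barrier, counted from the separated molecules, by 1.7 kcal/mol. The enthalpy of activation is the difference in heat content between the transition state and its reference point, thermal terms included. For this quantity, going from electronic energy to enthalpy at B3LYP-D3(BJ)/def2-SVP in the gas phase moves the barrier, counted from the separated molecules, by 0.8 kcal/mol, which counts as about the same. Next comes the free energy, where going from electronic energy to free energy (harmonic, 1 atm) at B3LYP-D3(BJ)/def2-SVP in the gas phase raises the barrier, counted from the separated molecules, by 14.7 kcal/mol. With the other treatment of the low modes the same saddle point shows a barrier of 43.6 kcal/mol in free energy (low modes after Grimme, 1 atm) above the separated molecules at ωB97M-V/def2-TZVP//B3LYP-D3(BJ)/def2-SVP in the gas phase. With the other standard state it shows a barrier of 41.7 kcal/mol in free energy (low modes after Grimme, 1 M) above the separated molecules at ωB97M-V/def2-TZVP//B3LYP-D3(BJ)/def2-SVP in the gas phase.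

What remains is the starting point of the count. From where else can the barrier of two partners be counted? From the complex, the computed value is a barrier of 30.1 kcal/mol in electronic energy above the complex of the two partners at ωB97M-V/def2-TZVP//B3LYP-D3(BJ)/def2-SVP in the gas phase. How far apart do the two zeros lie at the level of the geometries? There, counted from the complex of the two partners the barrier in electronic energy at B3LYP-D3(BJ)/def2-SVP in the gas phase is 3.1 kcal/mol higher than counted from the separated molecules. One caution: in a basis of this size each partner borrows the other's basis functions once the two are close, which lowers the complex and the transition state by a few kcal/mol against the separated molecules (basis-set superposition).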